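On seeing `O1[C@@H]([C@H]([C@](O)([C:3]#[CH:1])[C@@H]1n1cc(F)c2c(ncnc21)N)O)CO.C(c1ccc(F)cc1)[N:8]=[N+:9]=[N-:7]>>c1(c2c(ncnc2N)n(c1)[C@H]1[C@@]([c:3]2[n:7][n:9][n:8]([cH:1]2)Cc2ccc(cc2)F)([C@H](O)[C@H](O1)CO)O)F`, the forecaster reasoned that neither partner was strongly activated. Read left to right, the step is a cycloaddition of an azide to a terminal alkyne that gives the 1,4-triazole. As drawn, C1 carries the alkyne hydrogen, and C3 is bonded to the sugar ring carbon that bears a hydroxyl group. In the azide, N8 carries the methylene of the fluorobenzyl group, N9 is the central nitrogen, and N7 is the terminal one. In the product, C1-N8 and C3-N7 are new bonds, and the triazole ring holds C1, C3, N7, N9 and N8.

The forecaster was given the drawings, the bonds that change, the method and the questions, and no number. The forecaster judged the alkyne's neighbour to be only mildly electron-withdrawing. The forecaster judged the fluorobenzyl azide to be an ordinary alkyl-type azide. The forecaster concluded that the barrier should be set mainly by the cost of bending the azide and the alkyne. The forecaster expected binding between the partners in the reactant to be partly lost at the transition state; that loss would add a little to the barrier.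

For the geometry of the transition state, the forecaster expected C1-N8 to be the more advanced of the two forming bonds, since C1 was the free terminus and azides would usually attack first through N8. The forecaster expected C3-N7 to be the less advanced bond, since C3 stood next to the quaternary carbon and its surroundings.

The source of coordinates and energies is OrbMol v2 (a neural network potential). The potential approximates ωB97M-V with def2-TZVPD. A small network taught on related steps at the potential's target DFT level corrected both geometries and energies. The scale is gas-phase electronic energy, from the complex of both partners. GFN2-xTB supplied charges and Wiberg bond orders.

The height of the step comes first. The computation yields a 21.4 kcal/mol barrier, and the blind guess of 24.0 kcal/mol for the barrier was 2.6 kcal/mol too high. Reactants and product are joined by a reaction energy of -77.0 kcal/mol from one end of the path to the other. The barrier is counted from a single arrangement and conformer of the partners, and a lower one is not ruled out.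

The triazole ring of the product appears in the computed structure with C1-N8 measuring 1.35 Å in the path's last minimum and C3-N7 at 1.35 Å at the product end.

The saddle point is the picture of interest for the bonds. There the new bonds carry a bond order of 0.25 for C1-N8 in the transition structure and a bond order of 0.26 for C3-N7. The bonds of the alkyne and the azide appear in the same structure with a bond order of 2.59 for C1-C3, a bond order of 1.50 for N8-N9 and a bond order of 2.05 for N9-N7.

The distances complete the picture. The optimised structure shows C1-N8 of length 2.14 Å in the transition state, and the guess of 2.10 Å for C1-N8 ended up 0.04 Å too short. The other new bond shows C3-N7 at 2.15 Å in the transition structure, and the guess of 2.24 Å for C3-N7 lay 0.09 Å too long. A hydrogen bond that is not drawn joins a hydroxyl hydrogen to N7 at all three points.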